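Exam question: trace the step `CC/[CH:2]=[N+:7](/C)[CH2-:6].CS[C:3]#[C:5]C>>CC[C@@H:2]1[N:7](C)[CH2:6][C:5](C)=[C:3]1SC` from its reactant end to its product end, and state where its transition state lies and how high its barrier is.

At the reactant end stand the two partners, drawn as `CC/[CH:2]=[N+:7](/C)[CH2-:6]` and `CS[C:3]#[C:5]C`. In the first, C2 carries a hydrogen and the ethyl group and is double-bonded to N7. N7 carries a methyl group and is drawn with a plus sign, and it is singly bonded to C6, a methylene end drawn with a minus sign. In the second partner, C3 carries the methylthio group, C5 carries a methyl group, and a triple bond joins the two atoms.

As drawn, from left to right, this step is a 1,3-dipolar cycloaddition of an azomethine ylide to an alkyne.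

The drawn product is `CC[C@@H:2]1[N:7](C)[CH2:6][C:5](C)=[C:3]1SC`. Its ring has five atoms, in the sequence C2, N7, C6, C5, C3. Two bonds form, C2-C3 and C6-C5. C2-N7 drops to a single bond. C3-C5 is drawn triple in the partner and double in the ring. The ethyl group on C2, the methyl group on N7, the methylthio group on C3 and the methyl group on C5 all stay on the atoms where they are drawn.

At the transition state the reacting atoms form a ring of five atoms. The path has a single stage.

To follow the path, two conventions are needed. Unless something else is named, barriers are counted from the complex of the two partners and given in electronic energy, in the gas phase, at B3LYP-D3(BJ)/def2-SVP. In the same way, the charges are IAO charges and the bond orders are of Wiberg's kind, in the IAO basis.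

Where does the transition state lie? The transition state lies at 24% of the stretch of the path in which the bonds change. In the calculation, C2-C3 and C6-C5 are the bonds to watch; at 25% of the stretch of the path in which the bonds change, the electronic energy at B3LYP-D3(BJ)/def2-SVP in the gas phase is 3.6 kcal/mol above the complex of the two partners, with C2-C3 at 2.57 Å (bond order 0.17), C6-C5 at 2.44 Å (0.23).

How high is the climb to the transition state? The calculation gives a 3.6 kcal/mol barrier at B3LYP-D3(BJ)/def2-SVP in the gas phase, in electronic energy, above the complex of the two partners. Beside it stands a 4.5 kcal/mol barrier at ωB97M-V/def2-TZVP//B3LYP-D3(BJ)/def2-SVP in the gas phase, in electronic energy, above the complex of the two partners.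

Is the transition state early or late? At the transition state the two forming bonds stand, on average, at 18% of their change in bond order; under 40% counts as early and over 60% as late, so it is early; the per cent of the stretch measures something else, the place on the way.

Then the eye returns to C2-C3 and C6-C5: at 74% of the stretch of the path in which the bonds change, the electronic energy at B3LYP-D3(BJ)/def2-SVP in the gas phase is 31.9 kcal/mol below the complex of the two partners, with C2-C3 at 1.99 Å (bond order 0.73), C6-C5 at 1.69 Å (0.88).

The point at 74% of that stretch is not the path's end: its energy stands 44.0 kcal/mol above the minimum at the product end of the path. The step comes out with a -75.9 kcal/mol reaction energy at B3LYP-D3(BJ)/def2-SVP in the gas phase, in electronic energy, between the minima at the two ends of the path.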